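`[C-:4]#[O+:6].C=C[C:2](=C)[NH2:9]`

C4-C2, C4-N9 and C2-N9 are the bonds to name in `[C-:4]#[O+:6].C=C[C:2](=C)[NH2:9]>>C=C[C:2](=C)[C:4](=[O:6])[NH2:9]`. In this step a carbon-carbon bond forms, a carbon-nitrogen bond forms, a carbon-nitrogen bond breaks and a carbon-oxygen triple bond becomes a double bond; the steps of its class, steps that start from two molecules, taken from a public data set and computed anew, all share this pattern of bonds between the same elements. For the class it counts which bonds change and which of them share an atom, nothing else in the molecules; no member has more than 10 non-hydrogen atoms.

What do you have on the left? One molecule is carbon monoxide, `[C-:4]#[O+:6]`: C4 and O6 joined by a triple bond, with a formal negative charge on C4 and a formal positive charge on O6. The other, `C=C[C:2](=C)[NH2:9]`, is a diene carrying an amino group. Where does that group sit? On C2, an inner carbon of the diene. Look at what C2 bears: a methylene end through a double bond, a vinyl group through a single bond, and N9 with its two hydrogens.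

Which atom stands in both new bonds, C4-C2 and C4-N9? That atom is C4, the carbon of carbon monoxide. The two ends of the bond that breaks, C2-N9, are the two atoms it binds. At the saddle point C2, C4 and N9 form a three-membered ring, and O6 lies outside it. C4-O6 drops to a double bond, and the formal charges on C4 and O6 are gone. And on the right? C4 now bears C2, N9 and O6, an amide group, and C2 bears the carbon of that group where it bore nitrogen.

Measured from the separated molecules, the two barriers share one level, B3LYP-D3(BJ)/def2-SVP, which also gave geometries and harmonic frequencies; each gas counts as ideal, 1 atm, 298.15 K; in this class two molecules meet at the saddle point. To reach a free energy of activation the electronic barrier is corrected for zero-point energy, for thermal enthalpy and, through minus the temperature times its change, for entropy. This step's barrier: 77.0 kcal/mol in electronic energy, 86.2 kcal/mol in free energy; the correction is +9.2 kcal/mol. Taken alone the entropy term amounts to +10.8 kcal/mol; joining two freely moving molecules into one unit at the saddle point trades translation and rotation for vibration. In the 66 steps counted for this class the median correction is +10.5 kcal/mol, four in five from +9.5 kcal/mol to +11.4 kcal/mol; this step's correction lies under that range. With only the electronic barrier of a further step in hand: add 10.5 kcal/mol, keep 1.0 kcal/mol as margin; at least four of five counted steps lay inside. This step's own sum, 87.5 kcal/mol, misses the computed 86.2 kcal/mol by 1.3 kcal/mol: outside the margin. B3LYP-D3(BJ)/def2-SVP puts this step's electronic barrier too low: on the same geometries ωB97M-V/def2-TZVP gives 85.3 kcal/mol.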